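The formyl group of `O=C[c:2]1nc[cH:9][n:7][n:3]1` stands on C2, a ring carbon bonded to N3 and to the unlabelled ring nitrogen, while C9 carries a hydrogen and is bonded to N7; N3 and N7 are neighbours in this six-membered ring. In `CC(C)(c1ncco1)[C:1]#[CH:4]`, C4 is the terminal alkyne carbon and carries a hydrogen, and C1 carries a quaternary carbon bearing two methyl groups and an oxazole ring. The reaction as drawn is `O=C[c:2]1nc[cH:9][n:7][n:3]1.CC(C)(c1ncco1)[C:1]#[CH:4]>>CC(C)(c1ncco1)[c:1]1[c:2](C=O)nc[cH:9][cH:4]1.[N:7]#[N:3]`. Two bonds form, C2-C1 and C9-C4, and two break, C2-N3 and N7-C9. On the product side C1 and C2 are neighbours in a new six-membered ring, so the formyl group and the quaternary carbon stand on adjacent ring atoms, and N3 and N7 have left as dinitrogen.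

The step drawn here, read from left to right, is a Diels-Alder reaction of a triazine or pyridazine with an alkyne in which dinitrogen leaves in the same kinetic step. From the saddle point the path followed at this level leads down to the aromatic ring and dinitrogen and passes the bicyclic adduct's geometry without stopping at a minimum.

The saddle point and the minima on both sides were optimised at B3LYP-D3(BJ)/def2-SVP, and each further level in this discussion is a single point on those geometries. What does the barrier come to at the geometry's own level? How far does the number differ when the energy alone is taken at other levels on the same structures? And what happens to the reaction energy?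

In what follows, unless something else is named, an energy here is an electronic energy at B3LYP-D3(BJ)/def2-SVP in the gas phase and a barrier is counted from the separated molecules. The calculation finds an 18.1 kcal/mol barrier in electronic energy above the separated molecules at B3LYP-D3(BJ)/def2-SVP in the gas phase. For the whole step it has a reaction energy that comes to -102.6 kcal/mol in electronic energy between the separate, relaxed molecules of the two sides at B3LYP-D3(BJ)/def2-SVP in the gas phase.

The first single point to set beside these yields a 31.1 kcal/mol barrier in electronic energy above the separated molecules at B3LYP/def2-SVP//B3LYP-D3(BJ)/def2-SVP in the gas phase. The same single point has a reaction energy that comes to -95.4 kcal/mol in electronic energy between the separate, relaxed molecules of the two sides at B3LYP/def2-SVP//B3LYP-D3(BJ)/def2-SVP in the gas phase. Set against B3LYP-D3(BJ)/def2-SVP, B3LYP/def2-SVP//B3LYP-D3(BJ)/def2-SVP raises the barrier, counted from the separated molecules, by 13.0 kcal/mol; both barriers are in electronic energy in the gas phase.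

The second single point yields a 15.6 kcal/mol barrier in electronic energy above the separated molecules at PBE0-D3(BJ)/def2-SVP//B3LYP-D3(BJ)/def2-SVP in the gas phase. For the whole step it has a reaction energy that comes to -103.9 kcal/mol in electronic energy between the separate, relaxed molecules of the two sides at PBE0-D3(BJ)/def2-SVP//B3LYP-D3(BJ)/def2-SVP in the gas phase. Set against B3LYP-D3(BJ)/def2-SVP, PBE0-D3(BJ)/def2-SVP//B3LYP-D3(BJ)/def2-SVP lowers the barrier, counted from the separated molecules, by 2.5 kcal/mol; both barriers are in electronic energy in the gas phase.

A basis set of its own marks the third single point, which yields a 19.3 kcal/mol barrier in electronic energy above the separated molecules at M06-2X/6-31G(d)//B3LYP-D3(BJ)/def2-SVP in the gas phase. Its figure for the whole step is a reaction energy that comes to -103.8 kcal/mol in electronic energy between the separate, relaxed molecules of the two sides at M06-2X/6-31G(d)//B3LYP-D3(BJ)/def2-SVP in the gas phase. Set against B3LYP-D3(BJ)/def2-SVP, M06-2X/6-31G(d)//B3LYP-D3(BJ)/def2-SVP raises the barrier, counted from the separated molecules, by 1.2 kcal/mol; both barriers are in electronic energy in the gas phase.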